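The bonds to be made, and those that change on the way, are named by atom labels on the reaction as drawn: `c1ccc([C:8]#[N+:1][CH2-:5])cc1.FC(F)(F)[C:3]#[N:7]>>FC(F)(F)[C:3]1=[N:7][CH2:5][N:1]=[C:8]1c1ccccc1`. As drawn, from left to right, this step is a 1,3-dipolar cycloaddition of a nitrile ylide to a nitrile.

Two molecules stand on the left. One is `[CH2-:5][N+:1]#[C:8]c1ccccc1`, a nitrile ylide built on the chain of C8, N1 and C5. C8 carries a phenyl ring and is joined to N1 by a triple bond. N1 bears the formal positive charge, and C5 is a methylene end with the formal negative charge. The other is `[N:7]#[C:3]C(F)(F)F`, trifluoroacetonitrile, in which C3 carries the trifluoromethyl group and is joined by a triple bond to the terminal atom N7.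

Two bonds form. C8-C3 is a new carbon-carbon bond between the carbon with the phenyl ring and the carbon with the trifluoromethyl group. C5-N7 is a new bond between the methylene end of the ylide and the nitrogen of the nitrile. The drawing marks no bond as breaking. C3-N7 is drawn triple on the left and double on the right, and the triple bond of the ylide between carbon and nitrogen likewise appears as a double bond in the product.

The right side holds one molecule, `FC(F)(F)[C:3]1=[N:7][CH2:5][N:1]=[C:8]1c1ccccc1`, a neutral five-membered ring that runs through C3, N7, C5, N1 and C8. Its two nitrogens are separated by C5, which carries two hydrogens, and neither formal charge of the ylide remains.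

All energies are electronic energies in the gas phase; both levels are run on one set of geometries, from B3LYP-D3(BJ)/def2-SVP; reaction energies are differences between the separate, relaxed molecules of the two sides. This step's reaction energy reads -70.6 kcal/mol at B3LYP-D3(BJ)/def2-SVP and -64.3 kcal/mol at B3LYP-D3(BJ)/def2-TZVP: the reaction energy shifts by +6.3 kcal/mol. In this class, with 39 steps counted, the median shift is +6.0 kcal/mol, with eight of ten between +5.2 kcal/mol and +6.6 kcal/mol; this step is among those counted and lies inside that span. As to a further step of the class, the estimate of the reaction energy at B3LYP-D3(BJ)/def2-TZVP is the value at B3LYP-D3(BJ)/def2-SVP plus 6.0 kcal/mol, give or take 0.8 kcal/mol (how far that span reaches from its median); that margin is on the change of level alone. This step by the rule: -70.6 kcal/mol plus 6.0 kcal/mol comes to -64.6 kcal/mol; at B3LYP-D3(BJ)/def2-TZVP the calculation gives -64.3 kcal/mol, 0.3 kcal/mol away, inside the margin. On the same geometries the more reliable ωB97M-V/def2-TZVP gives this step a reaction energy of -73.4 kcal/mol.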